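I start with the drawing: `COC(OC)[C:2](=[O:8])[CH2:1][SiH:9](C)C>>COC(OC)[C:2]([O:8][SiH:9](C)C)=[CH2:1]`. C1 is a methylene carbon, and it carries the silicon Si9. Si9 also bears two methyl groups and one hydrogen. C1 is bonded to C2, the carbonyl carbon, and O8 is the carbonyl oxygen. The other neighbour of C2 is a carbon with two methoxy groups. On the right side, Si9 is bonded to O8, and C1 is a methylene end on C2. So Si9-O8 forms and Si9-C1 breaks. C1-C2 rises to a double bond. C2-O8 drops to a single bond. As drawn, from left to right, this step is a 1,3-shift of a silyl group from carbon to oxygen.

How high is the saddle point above the reactant? Which number do I call the barrier? How far does that number move with the kind of energy, the level and the medium?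

I fix one convention now. Unless something else is named, an energy here is an electronic energy at ωB97M-V/def2-TZVP on geometries from B3LYP-D3(BJ)/def2-SVP in the gas phase, and a barrier is counted from the reactant at its lowest located minimum. The calculation finds a barrier of 33.7 kcal/mol in electronic energy above the reactant at its lowest located minimum at ωB97M-V/def2-TZVP//B3LYP-D3(BJ)/def2-SVP in the gas phase.

Now I keep the same saddle point and go through the kinds of energy, one term at a time. With zero-point energy included, I write down a barrier of 32.7 kcal/mol in electronic energy with zero-point energy above the reactant at its lowest located minimum at ωB97M-V/def2-TZVP//B3LYP-D3(BJ)/def2-SVP in the gas phase. Enthalpy comes next, with a barrier of 32.4 kcal/mol in enthalpy above the reactant at its lowest located minimum at ωB97M-V/def2-TZVP//B3LYP-D3(BJ)/def2-SVP in the gas phase. I note the shift on the geometry's own level too. Going from electronic energy to enthalpy at B3LYP-D3(BJ)/def2-SVP in the gas phase lowers the barrier, counted from the reactant at its lowest located minimum, by 1.3 kcal/mol. Free energy comes now, and I write a barrier of 33.2 kcal/mol in free energy (harmonic, 1 atm) above the reactant at its lowest located minimum at ωB97M-V/def2-TZVP//B3LYP-D3(BJ)/def2-SVP in the gas phase. Its shift on the geometry's own level is also worth noting. Going from electronic energy to free energy (harmonic, 1 atm) at B3LYP-D3(BJ)/def2-SVP in the gas phase moves the barrier, counted from the reactant at its lowest located minimum, by 0.5 kcal/mol, which counts as about the same. The low modes after Grimme bring a barrier of 33.1 kcal/mol in free energy (low modes after Grimme, 1 atm) above the reactant at its lowest located minimum at ωB97M-V/def2-TZVP//B3LYP-D3(BJ)/def2-SVP in the gas phase.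

One term remains. For a dissolved species, the standard state is the reference concentration at which its free energy is counted. With the harmonic treatment at the other standard state, I have a barrier of 33.2 kcal/mol in free energy (harmonic, 1 M) above the reactant at its lowest located minimum at ωB97M-V/def2-TZVP//B3LYP-D3(BJ)/def2-SVP in the gas phase. With low modes after Grimme at that standard state, I have a barrier of 33.1 kcal/mol in free energy (low modes after Grimme, 1 M) above the reactant at its lowest located minimum at ωB97M-V/def2-TZVP//B3LYP-D3(BJ)/def2-SVP in the gas phase.

Next I hold the geometries and swap the level. The barrier in electronic energy above the reactant at its lowest located minimum in the gas phase, always with the saddle point and the minima on both sides as optimised at B3LYP-D3(BJ)/def2-SVP, comes to 38.4 kcal/mol at B3LYP-D3(BJ)/def2-SVP, 34.3 kcal/mol at M06-2X/def2-TZVP, 39.4 kcal/mol at ωB97X-D/6-311+G(d,p), 36.4 kcal/mol at ωB97X-D/def2-TZVP and 33.7 kcal/mol at ωB97M-V/def2-TZVP. I take the shifts in turn. Set against B3LYP-D3(BJ)/def2-SVP, M06-2X/def2-TZVP//B3LYP-D3(BJ)/def2-SVP lowers the barrier, counted from the reactant at its lowest located minimum, by 4.1 kcal/mol, both in electronic energy in the gas phase, and set against B3LYP-D3(BJ)/def2-SVP, ωB97X-D/def2-TZVP//B3LYP-D3(BJ)/def2-SVP lowers the barrier, counted from the reactant at its lowest located minimum, by 2.0 kcal/mol, both in electronic energy in the gas phase. Set against B3LYP-D3(BJ)/def2-SVP, ωB97X-D/6-311+G(d,p)//B3LYP-D3(BJ)/def2-SVP moves the barrier, counted from the reactant at its lowest located minimum, by 1.0 kcal/mol, which counts as about the same, both in electronic energy in the gas phase.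

Two solvents come last, each under two continuum models. Going from the gas phase to a conductor-like polarizable continuum model of acetonitrile at B3LYP-D3(BJ)/def2-SVP, in electronic energy, moves the barrier, counted from the reactant at its lowest located minimum, by 0.4 kcal/mol, which counts as about the same, and going from the gas phase to the SMD (solvation model based on density) continuum model of acetonitrile at B3LYP-D3(BJ)/def2-SVP, in electronic energy, moves the barrier, counted from the reactant at its lowest located minimum, by 0.6 kcal/mol, which counts as about the same. Going from the gas phase to a conductor-like polarizable continuum model of toluene at B3LYP-D3(BJ)/def2-SVP, in electronic energy, moves the barrier, counted from the reactant at its lowest located minimum, by 0.2 kcal/mol, which counts as about the same, and going from the gas phase to the SMD (solvation model based on density) continuum model of toluene at B3LYP-D3(BJ)/def2-SVP, in electronic energy, moves the barrier, counted from the reactant at its lowest located minimum, by 0.1 kcal/mol, which counts as about the same.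

Where does the step lead? The step shows a -9.6 kcal/mol reaction energy in electronic energy between the minima at the two ends of the path at B3LYP-D3(BJ)/def2-SVP in the gas phase. It shows a -12.0 kcal/mol reaction energy in electronic energy between the minima at the two ends of the path at ωB97M-V/def2-TZVP//B3LYP-D3(BJ)/def2-SVP in the gas phase.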